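Start with what sits on the reacting atoms of `N[c:3]1[cH:4][c:1](O)[cH:6][nH]1`. It is a five-membered ring with one ring nitrogen that carries a hydrogen. C3 and C6 are the two carbons on either side of that nitrogen. C3 bears the amino group, C6 bears only a hydrogen. C1, next to C6, carries the hydroxy group, and C4 is the remaining ring carbon, joined to C1 and to C3.

In the product `N[C@@:3]12[CH:4]=[C:1](O)[C@@H:6]1N2` a new bond C3-C6 forms across the ring. No bond breaks. C3, C6 and the ring nitrogen then make a three-membered ring, and C3, C6, C1 and C4 make a four-membered ring that shares the new bond with it. The hydroxy group ends up on the one double bond that is left in the drawing.

What would one say with the structures alone? The forecaster reasoned that the starting ring gives up all of its delocalization and receives two small fused rings in return. It reasoned that neither the amino nor the hydroxy group would help the product. From this the forecaster expected a product lying well above the reactant in energy, and it expected a transition state that looks like the product. The forecaster also thought that a very high barrier should come with such a change. With a single bond to make, the forecaster expected a single event with no intermediate.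

Now along the path, with C3-C6 as the thing to watch. On the terms used, the bond orders are of Wiberg's kind, in the IAO basis and the charges are IAO charges. On the energies, what follows is electronic energy at B3LYP-D3(BJ)/def2-SVP in the gas phase wherever nothing else is named, with each barrier counted from the minimum at the reactant end of the path.

The first stop shows how close the two carbons flanking the nitrogen have come and what that has cost: 27% into the stretch of the path in which the bonds change, the electronic energy at B3LYP-D3(BJ)/def2-SVP in the gas phase stands at 85.2 kcal/mol above the minimum at the reactant end of the path; C3-C6 is 1.88 Å long (bond order 0.38).

Where is the top? The calculation gives an 85.5 kcal/mol barrier in electronic energy above the minimum at the reactant end of the path at B3LYP-D3(BJ)/def2-SVP in the gas phase. With the second method on the same geometry it gives an 82.1 kcal/mol barrier in electronic energy above the minimum at the reactant end of the path at ωB97M-V/def2-TZVP//B3LYP-D3(BJ)/def2-SVP in the gas phase. On the height, the blind forecast of 62.0 kcal/mol for the barrier in electronic energy above the minimum at the reactant end of the path at B3LYP-D3(BJ)/def2-SVP in the gas phase came out 23.5 kcal/mol too low.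

As for the place of the top, the transition state comes at 35% of the stretch of the path in which the bonds change. For the new bond itself, C3-C6 is half changed at 43% of that stretch. On the position, the blind forecast that the transition state would be late does not hold: judged by how far the bond changes have come, the transition state is central.

What is left to look at is the product end, where the cross-ring contact has become an ordinary bond of the bicycle, and the energy that goes with it: 99% into the stretch of the path in which the bonds change, the electronic energy at B3LYP-D3(BJ)/def2-SVP in the gas phase stands at 76.6 kcal/mol above the minimum at the reactant end of the path; C3-C6 is 1.52 Å long (bond order 0.86).

The last question is whether anything interrupts the way between these stops. On the shape of the path, the blind forecast that the path would run in one stage holds: the path has a single stage.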